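Notes to self, one step to walk through: `C[O:1][C:7]Cl.N#Cc1ccc([SiH3:3])cc1>>C[O:1][C@@H:7](Cl)[SiH2:3]c1ccc(C#N)cc1`.

Start with what sits on the reacting atoms. C7 carries two groups as drawn: the methoxy oxygen O1 and a chlorine atom. Si3 carries a benzene ring, two hydrogens that stay put, and H3, the hydrogen that moves. The cyano group sits on the ring carbon across from the silicon, and none of the drawn bonds in the ring or the cyano group changes.

Partner A is `C[O:1][C:7]Cl`, which bears O1 and C7, and partner B is `N#Cc1ccc([SiH3:3])cc1`, which bears Si3 and H3.

The step drawn here, read from left to right, is an insertion of a singlet carbene into the Si-H bond of a hydrosilane.

Now count bonds by comparing the two sides. In the product C7 holds four groups: O1, chlorine, Si3 and the former H3. So C7-Si3 forms, C7-H3 forms, and Si3-H3 breaks: two bonds form, one breaks, and all three meet at the same carbon and silicon.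

Convention for everything below: by bond order is meant the Wiberg bond order in the IAO basis, by charge the IAO charge, at B3LYP-D3(BJ)/def2-SVP.

Open questions. How long are the three bonds at the saddle point? Which of the two new bonds has come further? Which way does charge go between the partners? Where on the path does the saddle point lie, and how high is it?

Geometry comes first. The saddle point has C7-Si3 at 2.05 Å and C7-H3 at 1.78 Å and Si3-H3 at 1.60 Å at the transition state. For scale, the minima at the ends hold Si3-H3 at 1.49 Å at the reactant end of the path, then C7-Si3 at 1.91 Å at the product end of the path and C7-H3 at 1.10 Å.

Which new bond has come further? The bond order of C7-H3 at the transition state, 0.32, is smaller than that of C7-Si3, 0.54, and at the transition state, C7-H3 is less advanced than C7-Si3. Next, the progress of each bond: C7-Si3 stands at 61% of its change in bond order at the transition state, C7-H3 stands at 35% of its change in bond order, and Si3-H3 stands at 42% of its change in bond order. The step carries a synchronicity of 0.83 at the transition state. On position, the saddle point is central, and the path has a single stage.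

O1-C7 is drawn single on both sides, so what does its bond order look like at this point? The calculation shows O1-C7 with a bond order of 1.32 at the transition state.

What moves along the reaction coordinate? The saddle point carries a single imaginary frequency of 459i cm-1, and C7-H3 makes up 83% of the stretching of the three forming and breaking bonds in the imaginary mode.

Which partner gives electrons? Here partner B has given up 0.03 e of charge at the transition state, and partner A has taken up 0.03 e of charge at the transition state. On the silicon, the computed structures have a charge of 0.63 e on Si3 at the reactant end of the path and a charge of 0.73 e on Si3 at the transition state.

Energies last. Unless something else is named, an energy here is an electronic energy at PBE0-D3(BJ)/def2-TZVP on geometries from B3LYP-D3(BJ)/def2-SVP in the gas phase and a barrier is counted from the complex of the two partners.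

How high is the climb? The calculation gives a barrier that comes to 5.2 kcal/mol in electronic energy above the complex of the two partners at PBE0-D3(BJ)/def2-TZVP//B3LYP-D3(BJ)/def2-SVP in the gas phase.

Where does the step end? It comes with a -59.2 kcal/mol reaction energy in electronic energy between the minima at the two ends of the path at PBE0-D3(BJ)/def2-TZVP//B3LYP-D3(BJ)/def2-SVP in the gas phase.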